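A: What happens along the path of `Fc1ccc([C:3]#[N+:1][CH2-:5])cc1.C=[C:8]=[CH2:2]>>C=[C:8]1[CH2:5][N:1]=[C:3](c2ccc(F)cc2)[CH2:2]1`?

B: Start with the bonds that have to be made. C3-C2 and C5-C8 are the two new bonds. No bond breaks in the drawing. C2-C8 drops to a single bond.

Now read the left-hand molecule atom by atom. Its chain runs from C3 through N1 to C5. C3 carries the fluorophenyl ring, with the fluorine para to C3. N1 bears the formal plus charge, and C5 is a methylene end with the formal minus charge. C3 and N1 share a triple bond on the left and a double bond on the right. C5 and N1 are joined by a single bond in both drawings.

In the second molecule, C8 is the central carbon and bears no hydrogen. It is doubly bonded to C2 on one side and to an unlabelled methylene on the other. That other double bond stands in the drawn product too, outside the ring.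

Each new bond joins an end of one molecule to a carbon of the other: C3 meets C2, and C5 meets C8. The product has a five-membered ring. Go round it from C8 and you pass C5, N1, C3 and C2. C5 and C2 are both methylene groups there, and both formal charges are absent on the right.

The step drawn here, read from left to right, is a 1,3-dipolar cycloaddition of a nitrile ylide to an alkene. The path has a single stage.

Now to the path, and to the terms it needs. The setting, unless another is named: electronic energy, B3LYP-D3(BJ)/def2-SVP, the gas phase, with a barrier measured from the complex of the two partners. The charges are IAO charges and the bond orders are of Wiberg's kind, in the IAO basis.

Watch C3-C2 and C5-C8 on the climb. At 26% of the stretch of the path in which the bonds change, the electronic energy at B3LYP-D3(BJ)/def2-SVP in the gas phase is 9.3 kcal/mol above the complex of the two partners, with C3-C2 at 2.56 Å (bond order 0.17), C5-C8 at 2.53 Å (0.17).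

Where does the transition state lie? 31% of the stretch of the path in which the bonds change lies before the transition state.

How high is it? The climb comes out as a barrier of 9.6 kcal/mol at B3LYP-D3(BJ)/def2-SVP in the gas phase, in electronic energy, above the complex of the two partners. Beside it stands a barrier of 11.8 kcal/mol at ωB97M-V/def2-TZVP//B3LYP-D3(BJ)/def2-SVP in the gas phase, in electronic energy, above the complex of the two partners.

How far have the bonds come there? Judged by how far the bond changes have come at the transition state, 22% on average (under 40% early, over 60% late), the transition state is early; the per cent of the stretch says where it lies on the way, which is another measure.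

Then return to C3-C2 and C5-C8. At 96% of the stretch of the path in which the bonds change, the electronic energy at B3LYP-D3(BJ)/def2-SVP in the gas phase is 50.5 kcal/mol below the complex of the two partners, with C3-C2 at 1.86 Å (bond order 0.89), C5-C8 at 1.54 Å (0.97). At 96% of that stretch the path is not yet at its end: the energy there lies 29.1 kcal/mol above the minimum at the product end of the path. The calculation gives a -79.6 kcal/mol reaction energy at B3LYP-D3(BJ)/def2-SVP in the gas phase, in electronic energy, between the minima at the two ends of the path.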